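The bonds that have to break, and those whose drawn order changes, carry their atom labels in `COC(=O)[C@:8]12[C@](C)(F)C[C@H:6]([CH:9]=[CH:4]1)[O:1][C:3]2=O>>COC(=O)[C:8]1=[CH:4][CH:9]=[CH:6]C[C@@]1(C)F.O=[C:3]=[O:1]`. The step drawn here, read from left to right, is a retro-Diels-Alder loss of carbon dioxide from the bicyclic adduct of a 2-pyrone and an alkene. Two bonds break: C8-C3 and C6-O1. The reactant is a bicyclic lactone whose two bridgehead carbons, C8 and C6, are joined by three bridges of two atoms each. The lactone bridge runs from C8 through the carbonyl carbon C3 and the ring oxygen O1 to C6. The second bridge consists of C4 and C9, which share a carbon-carbon double bond, with C4 bonded to C8 and C9 bonded to C6. The third bridge holds a quaternary carbon bearing fluorine and a methyl group, attached to C8, and a methylene group, attached to C6. C8 carries no hydrogen: its remaining substituent is a methyl ester group, bonded through its carbonyl carbon. C6 carries one hydrogen, and C4 and C9 carry one hydrogen each. With C8-C3 and C6-O1 gone, the lactone bridge leaves as carbon dioxide, in which O1-C3 rises to a double bond. C8-C4 and C9-C6 each rise to a double bond, and C4-C9 drops to a single bond. The product is a six-membered carbocycle with a conjugated diene, and the ester group stands on the alkene carbon C8.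
Gas phase, electronic energies, barriers from the reactant at its lowest located minimum; the geometries come from B3LYP-D3(BJ)/def2-SVP. 27.7 kcal/mol at B3LYP-D3(BJ)/def2-SVP, 25.5 kcal/mol at B3LYP-D3(BJ)/def2-TZVP: this step's barrier moves by -2.2 kcal/mol between the two. In its class, 244 steps computed alike, the same change comes to -2.4 kcal/mol in the median and to between -3.0 kcal/mol and -1.9 kcal/mol in eight of ten: this step lies inside that span. For a next step of this class computed alike, add the class's median to its barrier at B3LYP-D3(BJ)/def2-SVP and allow 0.6 kcal/mol either way for the barrier at B3LYP-D3(BJ)/def2-TZVP: the sum lay that near in eight of ten or more of the steps counted. This step itself: 27.7 kcal/mol at B3LYP-D3(BJ)/def2-SVP against 25.5 kcal/mol at B3LYP-D3(BJ)/def2-TZVP, 2.2 kcal/mol apart; with the median added 25.3 kcal/mol, 0.2 kcal/mol apart: within the allowance. This step is itself among the 244 steps counted. This step's barrier is better taken from ωB97M-V/def2-TZVP, which on the same geometries gives 34.4 kcal/mol.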